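`c1ccc(C[C:4](=[CH2:8])[CH2:3][N:7]=[N+:9]=[N-:5])cc1`

A: On the left an azide group sits on the methylene carbon C3 through N7. C3 is bonded to C4, and C4 carries a benzyl group and a double bond to the methylene end C8.

B: Read the azide for me.

A: N7 is joined to the central N9, which bears the formal plus charge, and the terminal N5 bears the formal minus charge. Here is the whole step: `c1ccc(C[C:4](=[CH2:8])[CH2:3][N:7]=[N+:9]=[N-:5])cc1>>c1ccc(C[C:4]([CH2:8][N:5]=[N+:9]=[N-:7])=[CH2:3])cc1`

B: Read the right side too.

A: The azide group now sits on C8 through N5, N9 is still central, N7 is the terminal atom with the formal minus charge, and C3 is the methylene end of the double bond to C4. The benzyl group stays on C4.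

B: Then the labelled atoms form a chain of six: N5, N9, N7, C3, C4, C8, and its two outer atoms N5 and C8 are the ones that bond. Name the step.

A: The step drawn here, read from left to right, is a [3,3]-sigmatropic shift of an allylic azide (Winstein rearrangement). The molecules on the two sides of this step are the same, though atoms have changed places: the step is degenerate.

B: List the bonds that change as drawn.

A: N5-C8 forms and N7-C3 breaks. C3-C4 rises to a double bond, and C4-C8 drops to a single bond.

B: That leaves three things open: the lengths along the way, the place of the transition state and its height. We need a scale for the path.

A: For the energies, the level is B3LYP-D3(BJ)/def2-SVP in the gas phase, the energies are given in electronic energy and a barrier is counted from the minimum at the reactant end of the path, unless something else is named. For the bonds, charges are IAO charges and bond orders are Wiberg bond orders in the IAO basis.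

B: How long are N5-C8 and N7-C3 at the opening of the stretch?

A: At 1% of the stretch of the path in which the bonds change, the electronic energy at B3LYP-D3(BJ)/def2-SVP in the gas phase is 8.9 kcal/mol above the minimum at the reactant end of the path, with N5-C8 at 2.66 Å (bond order 0.04), N7-C3 at 1.53 Å (0.88).

B: Where does the transition state lie?

A: The transition state comes at 50% of the stretch of the path in which the bonds change. Judged by how far the bond changes have come at the transition state, 51% on average (under 40% early, over 60% late), the transition state is central; the per cent of the stretch says where it lies on the way, which is another measure. Along the path the bonds change in one stage.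

B: How high does it stand?

A: The calculation gives a barrier of 25.7 kcal/mol in electronic energy above the minimum at the reactant end of the path at B3LYP-D3(BJ)/def2-SVP in the gas phase. Beside it stands a barrier of 27.8 kcal/mol in electronic energy above the minimum at the reactant end of the path at ωB97M-V/def2-TZVP//B3LYP-D3(BJ)/def2-SVP in the gas phase.

B: How long are N5-C8 and N7-C3 on the other side of the transition state?

A: At 75% of the stretch of the path in which the bonds change, the electronic energy at B3LYP-D3(BJ)/def2-SVP in the gas phase is 18.7 kcal/mol above the minimum at the reactant end of the path, with N5-C8 at 1.72 Å (bond order 0.72), N7-C3 at 2.35 Å (0.14). From the point at 75% of that stretch the energy has 18.7 kcal/mol yet to fall to the minimum at the product end of the path. The step has a 0.0 kcal/mol reaction energy in electronic energy between the minima at the two ends of the path at B3LYP-D3(BJ)/def2-SVP in the gas phase.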